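`CO[c:4]1o[cH:3][cH:1][cH:2]1.N#Cc1cccc([CH:8]=[O:5])c1`

C4 carries the group that varies: methoxy in `CO[c:4]1[cH:2][cH:1][cH:3]o1`, ethyl in `CC[c:4]1[cH:2][cH:1][cH:3]o1`. Both are five-membered rings with one oxygen, and C4 is bonded to that oxygen. C3, on the other side of the ring oxygen, carries only hydrogen. The partner in both reactions is `N#Cc1cccc([CH:8]=[O:5])c1`, an aldehyde on a benzene ring that also bears a cyano group. Its carbonyl carbon is C8 and its carbonyl oxygen is O5.

Which bonds change? The methoxy reaction is drawn as `CO[c:4]1o[cH:3][cH:1][cH:2]1.N#Cc1cccc([CH:8]=[O:5])c1>>CO[C@@:4]12O[C@@H:3]([CH:1]=[CH:2]1)[C@@H:8](c1cccc(C#N)c1)[O:5]2`. Two bonds form, C3-C8 and C4-O5, and C1-C2 rises to a double bond, while C8-O5, C1-C3 and C2-C4 drop to single bonds. The varied group therefore stands on an atom that gains a bond.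

What should a group on that carbon do? The forecaster reasoned that the cyano group would pull density from the carbonyl and make C8 a good electrophile. It pictured positive charge building on the ring at C4. It reasoned that an ethyl group would offer that carbon only weak help. A methoxy group should stabilize the charge far better by placing a second oxygen lone pair directly on C4. The forecaster also thought that the methoxy oxygen would make C3 more nucleophilic. The forecaster expected the methoxy member to have the lower barrier, and it guessed a definite size for the gap.

Now the barriers. The level is ωB97M-V/def2-TZVP//B3LYP-D3(BJ)/def2-SVP in the gas phase, the energies are given in electronic energy and a barrier is counted from the separated molecules, unless something else is named. The blind forecast that the methoxy member would have the lower barrier holds: the barrier in electronic energy above the separated molecules at ωB97M-V/def2-TZVP//B3LYP-D3(BJ)/def2-SVP in the gas phase for the ethyl member, 19.9 kcal/mol, is higher than that for the methoxy member, 13.2 kcal/mol. On the size of the gap, the blind forecast of 3.5 kcal/mol for the gap by which the methoxy member would lie below the other, both barriers taken in electronic energy above the separated molecules at ωB97M-V/def2-TZVP//B3LYP-D3(BJ)/def2-SVP in the gas phase, came out 3.2 kcal/mol too small. In the calculation, the barrier in electronic energy above the separated molecules at ωB97M-V/def2-TZVP//B3LYP-D3(BJ)/def2-SVP in the gas phase of the methoxy member lies 6.7 kcal/mol below that of the ethyl member. For the level used to optimise the geometries, the barrier in electronic energy above the separated molecules at B3LYP-D3(BJ)/def2-SVP in the gas phase for the methoxy member, 12.0 kcal/mol, is lower than that for the ethyl member, 19.5 kcal/mol.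

What happens at each transition state? The group stands on C4, and the bond closing at that carbon is C4-O5. The bond orders are of Wiberg's kind, in the IAO basis, at B3LYP-D3(BJ)/def2-SVP. The share of its change in bond order that C4-O5 has made at the transition state of the methoxy member, 33%, is smaller than that at the transition state of the ethyl member, 43%.

The other forming bond is C3-C8. The two members are about the same in the mean share of their change in bond order that the two forming bonds have made and the share of its change in bond order that C3-C8 has made, all at the transition state.

Which of the two bonds stands further along in each member? At the transition state of the methoxy member, C3-C8 is further along than C4-O5. Likewise, at the transition state of the ethyl member, C4-O5 is less advanced than C3-C8.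

How evenly do the two bonds change? The synchronicity at the transition state of the ethyl member, 0.81, is larger than that at the transition state of the methoxy member, 0.64. And the position of the saddle point along the path? The transition state is central in both members.

Where does each step end? The reaction energy in electronic energy between the separate, relaxed molecules of the two sides at ωB97M-V/def2-TZVP//B3LYP-D3(BJ)/def2-SVP in the gas phase for the ethyl member, 0.1 kcal/mol, is higher than that for the methoxy member, -4.9 kcal/mol.

Does the share of its bond-order change that C4-O5 has made at the transition state go along with the barrier here?

In this pair the lower barrier in electronic energy above the separated molecules at ωB97M-V/def2-TZVP//B3LYP-D3(BJ)/def2-SVP in the gas phase goes with the smaller share of its change in bond order that C4-O5 has made at the transition state.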